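Which way round does the ring close when these two molecules meet?

Let us begin with what both routes share. The starting structures are the same, `O=[C:3]=[C:1](F)F` and `FC(F)(F)OC[C:8]#[CH:2]`. Read the labels slowly. C3 is the carbonyl carbon, double-bonded to C1, and C1 carries the two fluorines. The triple bond runs between C8, which bears the chain ending in the trifluoromethyl group, and C2, which carries a hydrogen. Each product is a ring of four carbon atoms, and two new bonds join the two molecules. What differs is which alkyne carbon meets which ketene carbon.

The substituted carbon to carbonyl carbon path is drawn as `O=[C:3]=[C:1](F)F.FC(F)(F)OC[C:8]#[CH:2]>>O=[C:3]1[C:1](F)(F)[CH:2]=[C:8]1COC(F)(F)F`. Here C3-C8 forms and C1-C2 forms, and the side chain ends up on the ring carbon next to the carbonyl. The unsubstituted carbon to carbonyl carbon path is drawn as `O=[C:3]=[C:1](F)F.FC(F)(F)OC[C:8]#[CH:2]>>O=[C:3]1[C:1](F)(F)[C:8](COC(F)(F)F)=[CH:2]1`. Here C3-C2 forms and C1-C8 forms, and the side chain stands on the ring carbon next to the two fluorines. In either drawing C1-C3 drops to a single bond, and the triple bond between C8 and C2 is drawn double in the ring.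

By bond order is meant the Wiberg bond order in the IAO basis, at B3LYP-D3(BJ)/def2-SVP. Three questions are open. At each transition state, how far has each new bond come? How high is each barrier? And can one path be told from the other by its energy?

Take the substituted carbon to carbonyl carbon path up to its transition state. The optimised structure has 2.77 Å for C1-C2 and 1.95 Å for C3-C8 at the transition state of the substituted carbon to carbonyl carbon path. How far has each of those bonds come in bond order? C1-C2 stands at 11% of its change in bond order, and C3-C8 stands at 34% of its change in bond order.

Now make the same walk along the unsubstituted carbon to carbonyl carbon path, where the two alkyne carbons have swapped their partners. The calculation finds 2.76 Å for C1-C8 and 1.94 Å for C3-C2 at the transition state of the unsubstituted carbon to carbonyl carbon path. In bond order, C1-C8 stands at 10% of its change in bond order, and C3-C2 stands at 36% of its change in bond order.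

That brings us to the energy of these two structures. Energies are given in electronic energy at ωB97M-V/def2-TZVP//B3LYP-D3(BJ)/def2-SVP in the gas phase and a barrier is counted from the separated molecules, unless something else is named. How high does each path reach? In the calculation, the barrier in electronic energy above the separated molecules at ωB97M-V/def2-TZVP//B3LYP-D3(BJ)/def2-SVP in the gas phase on the substituted carbon to carbonyl carbon path, 9.3 kcal/mol, and that on the unsubstituted carbon to carbonyl carbon path, 10.1 kcal/mol, are about the same. Written as one gap, the barrier in electronic energy above the separated molecules at ωB97M-V/def2-TZVP//B3LYP-D3(BJ)/def2-SVP in the gas phase of the unsubstituted carbon to carbonyl carbon path and that of the substituted carbon to carbonyl carbon path lie 0.8 kcal/mol apart, which counts as about the same. Can we name one path over the other? The substituted carbon to carbonyl carbon path and the unsubstituted carbon to carbonyl carbon path lie too close to name a winner.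

Even with that answer, the two transition states can be looked at one question at a time. On the substituted carbon to carbonyl carbon path, which new bond has come further? C3-C8 is further along than C1-C2 at the transition state of the substituted carbon to carbonyl carbon path. And on the other path? At the transition state of the unsubstituted carbon to carbonyl carbon path, C3-C2 is further along than C1-C8. Where do the transition states stand between the starting structures and the products? The transition state is early in both paths.

Then look at the products, the two rings drawn above. The reaction energy in electronic energy between the separate, relaxed molecules of the two sides at ωB97M-V/def2-TZVP//B3LYP-D3(BJ)/def2-SVP in the gas phase on the substituted carbon to carbonyl carbon path, -74.1 kcal/mol, and that on the unsubstituted carbon to carbonyl carbon path, -74.3 kcal/mol, are about the same. The geometries come with barriers of their own, from the method that optimised them. The barrier in electronic energy above the separated molecules at B3LYP-D3(BJ)/def2-SVP in the gas phase on the substituted carbon to carbonyl carbon path, 4.7 kcal/mol, and that on the unsubstituted carbon to carbonyl carbon path, 4.7 kcal/mol, are about the same.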